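Student: What happens to the atoms of this sulfonium ylide on its way to an alkene and a sulfide, and how high is the climb?

Tutor: Let us begin with the bonds that have to be made and broken in `C[CH:6]([CH3:3])[S@@+:7](C)[CH-:9]c1ccc(Cl)cc1>>C[CH:6]=[CH2:3].C[S:7][CH2:9]c1ccc(Cl)cc1`: H3-C9 forms, H3-C3 breaks and C6-S7 breaks. Now find those atoms in the drawing. S7 carries the formal positive charge and holds three carbons: C6, C9 and a methyl carbon. C9 carries the formal negative charge, and it bears one hydrogen and the chlorinated benzene ring. C6 is the branching carbon, with C3, a methyl group and S7 on it. C3 is a methyl carbon, and H3 is one of its three hydrogens. Read the chain C3, C6, S7, C9 from one end to the other: H3 has to travel from C3 at one end to C9 at the other. On the right side of the drawing, C3-C6 gains double-bond character. The alkene that carries this bond is `[CH2:3]=[CH:6]C`. S7 stays bonded to C9 and to its methyl group, and the former H3 now sits on C9, which gives the sulfide `CSCc1ccc(Cl)cc1`. Neither product carries a formal charge.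

The step drawn here, read from left to right, is an alpha',beta elimination of a free sulfonium ylide over five centres, the ylide carbon taking the beta hydrogen, giving an alkene and a sulfide.

We now have the drawn structures, and the calculation can take us along the path. One convention covers the energies: unless something else is named, an energy here is an electronic energy at B3LYP-D3(BJ)/def2-SVP in the gas phase and a barrier is counted from the minimum at the reactant end of the path. Another covers the bonds: charges are IAO charges and bond orders are Wiberg bond orders in the IAO basis. Look at H3-C9, H3-C3 and C6-S7 on the climb: the point at 26% of the stretch of the path in which the bonds change has an electronic energy at B3LYP-D3(BJ)/def2-SVP in the gas phase of 6.8 kcal/mol above the minimum at the reactant end of the path, with 2.20 Å for H3-C9 (bond order 0.05), 1.11 Å for H3-C3 (0.90), 2.15 Å for C6-S7 (0.58).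

You will want to know how the two bonds to H3 relate to each other. Do H3-C3 and H3-C9 change together or one after the other? Along the path H3-C3 and H3-C9 change together, and at the transition state, H3-C3 and H3-C9 are about equally far along.

Where does the transition state lie? 60% of the stretch of the path in which the bonds change lies before the transition state. Judged by how far the bond changes have come at the transition state, 37% on average (under 40% early, over 60% late), the transition state is early; the per cent of the stretch says where it lies on the way, which is another measure.

And how does C6-S7 stand beside the two bonds to H3 at the transition state? At the transition state, C6-S7 is further along than H3-C9, and at the transition state, C6-S7 is further along than H3-C3.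

Now take H3-C9, H3-C3 and C6-S7 at the next point: the point at 60% of the stretch of the path in which the bonds change has an electronic energy at B3LYP-D3(BJ)/def2-SVP in the gas phase of 11.4 kcal/mol above the minimum at the reactant end of the path, with 1.68 Å for H3-C9 (bond order 0.25), 1.22 Å for H3-C3 (0.68), 2.51 Å for C6-S7 (0.34). The point at 60% of that stretch is not the path's end: its energy stands 38.6 kcal/mol above the minimum at the product end of the path. The step has a -27.2 kcal/mol reaction energy between the minima at the two ends of the path, in electronic energy at B3LYP-D3(BJ)/def2-SVP in the gas phase.

How high is the barrier on this path? The calculation gives a barrier that comes to 11.4 kcal/mol above the minimum at the reactant end of the path, in electronic energy at B3LYP-D3(BJ)/def2-SVP in the gas phase. Beside it stands a barrier that comes to 21.9 kcal/mol above the minimum at the reactant end of the path, in electronic energy at ωB97M-V/def2-TZVP//B3LYP-D3(BJ)/def2-SVP in the gas phase.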